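I have two bonds to deal with in `c1ccc(CCCNCc2[c:4](c3c(OC(C)(C)CC3)cc2)[O-:6])cc1.c1([CH2:5][Br:9])ccc(cc1)F>>c1ccccc1CCCNCc1ccc2OC(C)(CCc2[c:4]1[O:6][CH2:5]c1ccc(F)cc1)C.[Br-:9]`: O6-C5 forms and C5-Br9 breaks. As drawn, the step is an SN2 attack on an alkyl halide by an aryloxide. Now I read the groups. O6 is drawn as an anion, and it sits on C4, a carbon of a benzene ring. The substrate also carries a six-membered ring that holds an oxygen atom and a carbon with two methyl groups. One neighbour of C4 belongs to that ring. The other neighbour of C4 bears a methylene linked to a secondary amine. That nitrogen is unchanged on the product side. C5 is a methylene carbon. It holds Br9 and a benzene ring with fluorine para to it.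

I take the bond that has to go. The calculation gives a C5-Br9 distance of 1.98 Å at the reactant end. Now I need the saddle point. How long are the two reacting bonds there? The optimised structure has O6-C5 of length 2.08 Å and C5-Br9 at 2.44 Å at the saddle point. I note the other side of the step as well, with O6-C5 of length 1.45 Å at the path's product end.

Lengths alone do not give me the bonding, and I want a second measure. For what I use next, GFN2-xTB gave charges and Wiberg bond orders. The saddle point carries O6-C5 with a bond order of 0.29 in the transition structure and C5-Br9 with a bond order of 0.47. What about C4-O6, the bond that holds the oxygen on the ring? I read C4-O6 with a bond order of 1.26.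

Which partner gives electrons? I settle that with the charge transfer: the substrate has given up charge at the saddle point, and the fluorobenzyl bromide has taken up charge at the saddle point.

One question remains: how high is this step? A neural network potential named OrbMol v2 provided both geometries and energies. For the height, the zero is the two partners' complex, with gas-phase electronic energy, save where noted. I commit to the number: this step has a barrier of 11.5 kcal/mol. The path was traced from one starting conformer. The potential was trained to match ωB97M-V in def2-TZVPD.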